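`CO/[CH:4]=[CH:6]/[CH:7]=[CH2:8].N#C/[CH:9]=[CH:1]/Cl`

Two bonds have to be made, C8-C1 and C4-C9, and none has to be broken outright. C8 is the methylene end of `[CH2:8]=[CH:7]/[CH:6]=[CH:4]/OC`, and C4 is the carbon at the other end, bearing the methoxy group. C1 and C9 are the two alkene carbons of `N#C/[CH:9]=[CH:1]/Cl`, with chlorine on C1 and the cyano group on C9. C1-C9 drops to a single bond, as do C6-C4 and C8-C7, while C7-C6 rises to a double bond. The carbons C4, C6, C7, C8, C1 and C9 end up in one six-membered ring in `CO[C@@H]1C=CC[C@@H](Cl)[C@@H]1C#N`. As drawn, from left to right, this step is a Diels-Alder reaction. At the transition state the reacting atoms form a ring of six atoms, in an endo arrangement.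

How high does that saddle point stand above the starting molecules? Does one number answer this, or does the answer depend on the kind of energy and on the level of theory? What follows is electronic energy at ωB97M-V/def2-TZVP on geometries from B3LYP-D3(BJ)/def2-SVP in the gas phase wherever nothing else is named, with each barrier counted from the separated molecules. On this footing the step has a barrier in electronic energy above the separated molecules at ωB97M-V/def2-TZVP//B3LYP-D3(BJ)/def2-SVP in the gas phase that comes to 18.4 kcal/mol.

The vibrations enter through the zero-point energy, and the computed step then shows a barrier in electronic energy with zero-point energy above the separated molecules at ωB97M-V/def2-TZVP//B3LYP-D3(BJ)/def2-SVP in the gas phase that comes to 20.2 kcal/mol. Going from electronic energy to electronic energy with zero-point energy at B3LYP-D3(BJ)/def2-SVP in the gas phase raises the barrier, counted from the separated molecules, by 1.8 kcal/mol. Enthalpy comes next, with a barrier in enthalpy above the separated molecules at ωB97M-V/def2-TZVP//B3LYP-D3(BJ)/def2-SVP in the gas phase that comes to 19.3 kcal/mol. Going from electronic energy to enthalpy at B3LYP-D3(BJ)/def2-SVP in the gas phase moves the barrier, counted from the separated molecules, by 1.0 kcal/mol, which counts as about the same.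

Next comes a barrier in free energy (harmonic, 1 atm) above the separated molecules at ωB97M-V/def2-TZVP//B3LYP-D3(BJ)/def2-SVP in the gas phase that comes to 33.3 kcal/mol. Going from electronic energy to free energy (harmonic, 1 atm) at B3LYP-D3(BJ)/def2-SVP in the gas phase raises the barrier, counted from the separated molecules, by 14.9 kcal/mol. The free energy of activation is the difference in this same quantity between the saddle point and the separated molecules, each in a chosen standard state, and it is what enters a rate constant. The low modes can be handled in a second way, which yields a barrier in free energy (low modes after Grimme, 1 atm) above the separated molecules at ωB97M-V/def2-TZVP//B3LYP-D3(BJ)/def2-SVP in the gas phase that comes to 33.9 kcal/mol. Going from electronic energy to free energy (low modes after Grimme, 1 atm) at B3LYP-D3(BJ)/def2-SVP in the gas phase raises the barrier, counted from the separated molecules, by 15.6 kcal/mol.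

The standard state is the last setting to vary. With the harmonic treatment the step then has a barrier in free energy (harmonic, 1 M) above the separated molecules at ωB97M-V/def2-TZVP//B3LYP-D3(BJ)/def2-SVP in the gas phase that comes to 31.4 kcal/mol. Going from electronic energy to free energy (harmonic, 1 M) at B3LYP-D3(BJ)/def2-SVP in the gas phase raises the barrier, counted from the separated molecules, by 13.1 kcal/mol. With the low modes handled the second way, the step has a barrier in free energy (low modes after Grimme, 1 M) above the separated molecules at ωB97M-V/def2-TZVP//B3LYP-D3(BJ)/def2-SVP in the gas phase that comes to 32.0 kcal/mol. Going from electronic energy to free energy (low modes after Grimme, 1 M) at B3LYP-D3(BJ)/def2-SVP in the gas phase raises the barrier, counted from the separated molecules, by 13.7 kcal/mol.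

What do other levels give on the very same geometries? With the saddle point and the minima on both sides kept as optimised at B3LYP-D3(BJ)/def2-SVP, the barrier in electronic energy above the separated molecules in the gas phase comes to 11.4 kcal/mol at B3LYP-D3(BJ)/def2-SVP, 17.8 kcal/mol at M06-2X/def2-TZVP, 12.8 kcal/mol at PBE0-D3(BJ)/def2-TZVP and 18.4 kcal/mol at ωB97M-V/def2-TZVP. Two comparisons start from the geometry's own level. Set against B3LYP-D3(BJ)/def2-SVP, M06-2X/def2-TZVP//B3LYP-D3(BJ)/def2-SVP raises the barrier, counted from the separated molecules, by 6.4 kcal/mol, both in electronic energy in the gas phase. In the same way, set against B3LYP-D3(BJ)/def2-SVP, PBE0-D3(BJ)/def2-TZVP//B3LYP-D3(BJ)/def2-SVP raises the barrier, counted from the separated molecules, by 1.3 kcal/mol, both in electronic energy in the gas phase.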